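Let us start with what is on the board. The diene `c1ccc(O/[CH:5]=[CH:9]/[CH:6]=[CH2:2])cc1` carries a phenoxy group on C5, and the oxygen of that group is bonded straight to a carbon that takes a new bond in this reaction. The diene `[CH2:2]=[CH:6][CH:9]=[CH2:5]` has a hydrogen in that same position. The partner in both members is `FC(F)[CH:4]=[O:1]`, with a difluoromethyl group on the carbonyl carbon C4. Writing out the phenoxy member gives `c1ccc(O/[CH:5]=[CH:9]/[CH:6]=[CH2:2])cc1.FC(F)[CH:4]=[O:1]>>FC(F)[C@@H:4]1[CH2:2][CH:6]=[CH:9][C@H:5](Oc2ccccc2)[O:1]1`, and the hydrogen member gives `[CH2:2]=[CH:6][CH:9]=[CH2:5].FC(F)[CH:4]=[O:1]>>FC(F)[C@@H:4]1[CH2:2][CH:6]=[CH:9][CH2:5][O:1]1`. Reading across the arrow, we see two bonds form, C2-C4 and C5-O1. C4-O1, C2-C6 and C5-C9 drop to single bonds, and C6-C9 rises to a double bond. The product is a ring of six atoms, with O1 between C4 and C5. So the one change sits directly on a reacting atom.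

Now we may ask what one would expect from the drawings alone. The forecaster reasoned that the oxygen on C5 would push electron density into the diene. It reasoned that this density should gather at C2 for the attack on the electrophilic carbon C4. The forecaster thought that C5 would then be well suited to meet O1. The forecaster expected the phenoxy member to have the lower barrier, and it guessed a size for the gap.

A note on what we count: what follows is electronic energy at ωB97M-V/def2-TZVP on geometries from B3LYP-D3(BJ)/def2-SVP in the gas phase, with each barrier counted from the separated molecules, wherever nothing else is named. On direction, the blind forecast that the phenoxy member would have the lower barrier holds: the barrier in electronic energy above the separated molecules at ωB97M-V/def2-TZVP//B3LYP-D3(BJ)/def2-SVP in the gas phase for the hydrogen member, 19.5 kcal/mol, is higher than that for the phenoxy member, 10.8 kcal/mol. The blind forecast of 4.0 kcal/mol for the gap by which the phenoxy member would lie below the other, both barriers taken in electronic energy above the separated molecules at ωB97M-V/def2-TZVP//B3LYP-D3(BJ)/def2-SVP in the gas phase, came out 4.7 kcal/mol too small. Written as a single statement for the pair, the barrier in electronic energy above the separated molecules at ωB97M-V/def2-TZVP//B3LYP-D3(BJ)/def2-SVP in the gas phase of the phenoxy member lies 8.7 kcal/mol below that of the hydrogen member. The calculation has a second pair of barriers beside these: the barrier in electronic energy above the separated molecules at B3LYP-D3(BJ)/def2-SVP in the gas phase for the hydrogen member, 13.8 kcal/mol, is higher than that for the phenoxy member, 3.4 kcal/mol.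

Let us now walk through the two transition states, one bond at a time. Bond orders are Wiberg bond orders in the IAO basis and charges are IAO charges, at B3LYP-D3(BJ)/def2-SVP. The phenoxy group stands on C5. We begin with C5-O1. In the calculation, the share of its change in bond order that C5-O1 has made at the transition state of the hydrogen member, 32%, is larger than that at the transition state of the phenoxy member, 20%. Inside the phenoxy member, at the transition state of the phenoxy member, C5-O1 is less advanced than C2-C4. That brings us to C2-C4 and to the carbon C4 at its end. The two members are about the same in the share of its change in bond order that C2-C4 has made and the charge on C4, all at the transition state. We can also place each saddle point on the path: the transition state is early in both members. The step ends at the product ring, and for that end of the path the reaction energy in electronic energy between the separate, relaxed molecules of the two sides at ωB97M-V/def2-TZVP//B3LYP-D3(BJ)/def2-SVP in the gas phase for the hydrogen member, -33.9 kcal/mol, is higher than that for the phenoxy member, -38.9 kcal/mol.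

Back on C5, the atom that bears the group, the charge on C5 at the transition state of the hydrogen member, -0.13 e, is more negative than that at the transition state of the phenoxy member, 0.19 e. Now O1, the oxygen at the other end of that new bond. The charge on O1 at the transition state of the phenoxy member, -0.51 e, is more negative than that at the transition state of the hydrogen member, -0.44 e. Does that charge go along with the barrier in this pair? In this pair the lower barrier in electronic energy above the separated molecules at ωB97M-V/def2-TZVP//B3LYP-D3(BJ)/def2-SVP in the gas phase goes with the more negative charge on O1 at the transition state.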